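The forecaster could see the drawn step and the bonds that change, and it could see no number from the calculation. The step, with its reacting atoms labelled, is `CNC(=O)/[CH:1]=[CH:4]/[CH2:3][O:8][C:2](N(C)C)=[CH2:6]>>CNC(=O)[C@@H:1]([CH2:6][C:2](N(C)C)=[O:8])[CH:4]=[CH2:3]`. The step drawn here, read from left to right, is a Claisen-type [3,3]-sigmatropic rearrangement of an allyl vinyl or allyl aryl ether, sulfide or amine.

What can be read off the drawing? In the reactant, C2 carries a dimethylamino group and stands between O8 and C6, with a double bond to C6, a methylene end. O8 is joined to C3, C3 is joined to C4, and C4 has a double bond to C1. C1 carries an amide group whose nitrogen bears one methyl. The new bond C6-C1 forms and O8-C3 breaks. C2-O8 rises to a double bond, the amide carbonyl of the product, and C3-C4 rises to a double bond, a terminal vinyl group on C1. C6-C2 drops to a single bond and C4-C1 drops to a single bond. The atoms C1, C4, C3, O8, C2 and C6 form the ring of the transition state, six atoms in all. The path taken here is the boat: these atoms lie roughly as in the boat form of cyclohexane.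

What should the two ends of the molecule do to each other? The forecaster reasoned that the dimethylamino group on C2 would feed electron density into the C6-C2 double bond. It reasoned that this would make C6 nucleophilic and weaken O8-C3. The forecaster expected the amide group to make C1 electrophilic and to lower the barrier, but it was mistaken about C1: the amide makes the far alkene carbon, C4, the electrophilic one.

What should the boat cost? The forecaster judged the boat to be the disfavoured arrangement, with poorer overlap of the two termini than a chair would give. It expected the boat to cost enthalpy against the chair. The amino group and the amide group should still keep the barrier beneath that of a plain allyl vinyl ether.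

What should the transition state look like? The forecaster expected the forming bond C6-C1 to be long there and the breaking bond O8-C3 to be clearly stretched. It reasoned that the strong new amide carbonyl at C2-O8 would be a large driving force. That force should pull the transition state earlier along the path. The forecaster concluded that the transition state would be early.

Does the path stop anywhere on the way? The path has a single stage.

How high is the pass? Unless the sentence names something else, read every energy as enthalpy at ωB97M-V/def2-TZVP on geometries from B3LYP-D3(BJ)/def2-SVP in the gas phase and every barrier as measured from the reactant at its lowest located minimum. The calculation arrives at a 26.1 kcal/mol barrier at ωB97M-V/def2-TZVP//B3LYP-D3(BJ)/def2-SVP in the gas phase, in enthalpy, above the reactant at its lowest located minimum. On that height, the blind forecast of 25.0 kcal/mol for the barrier in enthalpy above the reactant at its lowest located minimum at ωB97M-V/def2-TZVP//B3LYP-D3(BJ)/def2-SVP in the gas phase proved 1.1 kcal/mol too low, which counts as a hit. For the whole step, the computed balance is a -32.9 kcal/mol reaction energy at ωB97M-V/def2-TZVP//B3LYP-D3(BJ)/def2-SVP in the gas phase, in enthalpy, between the reactant and the product, each at its lowest located minimum.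

How long are the two bonds that form and break? The computed structures of the forming bond show a C6-C1 distance of 1.55 Å at the product end of the path and a C6-C1 distance of 2.47 Å at the transition state. The forecast of 2.35 Å for C6-C1 proved 0.12 Å too short, which counts as a hit. The breaking bond shows an O8-C3 distance of 1.42 Å at the reactant end of the path and an O8-C3 distance of 1.88 Å at the transition state. The forecast of 1.95 Å for O8-C3 proved 0.07 Å too long, which counts as a hit.

What has happened to the electrons by then? The bond orders are of Wiberg's kind, in the IAO basis and the charges are IAO charges, at B3LYP-D3(BJ)/def2-SVP. The optimised structure has a C6-C1 bond order of 0.26 at the transition state and an O8-C3 bond order of 0.47. Elsewhere in the ring stand a C2-O8 bond order of 1.27 and a C3-C4 bond order of 1.34. Further round the ring come a C6-C2 bond order of 1.41 and a C4-C1 bond order of 1.52. O8 shows a charge of -0.37 e on O8 at the reactant end of the path and a charge of -0.45 e on O8 at the transition state. Its partner in the breaking bond shows a charge of -0.04 e on C3 at the reactant end of the path and a charge of -0.12 e on C3 at the transition state.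

How far along is the step at its summit? C6-C1 has made 27% of its change in bond order, and O8-C3 has made 50% of its change in bond order. The two forming and breaking bonds have made 38% of their change in bond order on average. As to the look of the summit, the blind forecast that the transition state would be early holds: this is an early transition state.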